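Note to self on this one: start with what the forecaster had in hand. The forecaster saw the structures, the bonds that change, the level, the medium and what was asked. It saw no number of the calculation: no barrier, no length, no bond order.

The step as drawn: `C[B:5](C)[O:1][CH:6]=[CH2:2].C[CH:9]=[O:3]>>C[B:5](C)[O:3][C@H:9](C)[CH2:2][CH:6]=[O:1]`. The step drawn here, read from left to right, is an aldol addition of a boron enolate to an aldehyde over a ring of six in which boron passes from the enolate's oxygen to the aldehyde's. Partner A is `[CH2:2]=[CH:6][O:1][B:5](C)C`, which bears O1, C2, B5 and C6, and partner B is `C[CH:9]=[O:3]`, which bears O3 and C9.

Reading the drawing first. In partner A, B5 carries two methyl groups and sits on O1, O1 sits on C6, and C6 is double-bonded to the methylene end C2. In partner B, C9 carries a methyl group and is double-bonded to O3. C2-C9 forms, B5-O3 forms and O1-B5 breaks, so two bonds form and one breaks. C6-O1 rises to a double bond, while C2-C6 and O3-C9 each drop to a single bond. Walking round the atoms involved gives O1, B5, O3, C9, C2, C6 and back to O1, a ring of six. In the product boron sits on O3, and C9 carries O3, its methyl group and C2.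

The forecaster reasoned that an empty orbital and a strong liking for oxygen would bring boron onto O3 well before the carbon-carbon bond had made much progress. It expected B5-O3 to sit close to a normal dative bond at the transition state. It expected C2-C9 to remain long there. The forecaster argued that the step should run strongly downhill. It reasoned that a weak carbon-carbon pi bond, the aldehyde's carbon-oxygen pi bond and a boron-oxygen bond would be traded for a strong carbon-carbon sigma bond, a carbonyl and a new boron-oxygen bond. The forecaster concluded that the transition state should be early and should look like the reactants. The forecaster expected a small electronic barrier. It reasoned that bringing two separated molecules together at standard concentration would cost translational and rotational freedom. It expected that loss to add a penalty on top of the electronic barrier in free energy.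

Now the calculation. In the computed transition state those six atoms lie roughly as in the chair form of cyclohexane. That structure carries a single imaginary frequency of 230i cm-1. Of the stretching of the three forming and breaking bonds in the imaginary mode, C2-C9 makes up 94%.

Take the new carbon-carbon bond. The path ends with C2-C9 at 1.53 Å at the product end of the path and passes through C2-C9 at 2.27 Å at the transition state. The forecast of 2.25 Å for C2-C9 is 0.02 Å shorter than the calculated value and counts as a hit.

Over at boron, the computed geometries have B5-O3 at 1.36 Å at the product end of the path and B5-O3 at 1.58 Å at the transition state. The forecast of 1.70 Å for B5-O3 is 0.12 Å longer than the calculated value and counts as a hit.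

The bond that breaks shows O1-B5 at 1.39 Å at the reactant end of the path and O1-B5 at 1.53 Å at the transition state. O1-B5 at the transition state, 1.53 Å, is shorter than B5-O3, 1.58 Å.

Energies next. The level is ωB97M-V/def2-TZVP//B3LYP-D3(BJ)/def2-SVP in the gas phase and the energies are given in free energy (low modes after Grimme, 1 M), unless something else is named; a barrier is counted from the separated molecules. Start with the cost of reshaping the partners: the electronic distortion energy of partner A at B3LYP-D3(BJ)/def2-SVP in the gas phase, 38.7 kcal/mol, is larger than that of partner B, 8.5 kcal/mol. Once distorted, the partners meet with an electronic interaction energy of -48.6 kcal/mol between the two distorted partners at the transition state at B3LYP-D3(BJ)/def2-SVP in the gas phase. Across the step the calculation has a reaction energy in free energy (low modes after Grimme, 1 M) between the separate, relaxed molecules of the two sides at ωB97M-V/def2-TZVP//B3LYP-D3(BJ)/def2-SVP in the gas phase that comes to -12.1 kcal/mol. The climb comes out as an 18.4 kcal/mol barrier in free energy (low modes after Grimme, 1 M) above the separated molecules at ωB97M-V/def2-TZVP//B3LYP-D3(BJ)/def2-SVP in the gas phase. The blind forecast of 19.0 kcal/mol for the barrier in free energy (low modes after Grimme, 1 M) above the separated molecules at ωB97M-V/def2-TZVP//B3LYP-D3(BJ)/def2-SVP in the gas phase lies 0.6 kcal/mol over the calculated value and counts as a hit.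

Last question, the look of the transition state. By bond order is meant the Wiberg bond order in the IAO basis, by charge the IAO charge, at B3LYP-D3(BJ)/def2-SVP. The two forming bonds show a bond order of 0.31 for C2-C9 at the transition state and a bond order of 0.68 for B5-O3, and the breaking one shows a bond order of 0.77 for O1-B5. Charge moves between the partners as well: partner A has taken up 0.12 e of charge at the transition state, and partner B has given up 0.12 e of charge at the transition state.

Now the progress of each bond. C2-C9 stands at 31% of its change in bond order at the transition state, and B5-O3 stands at 53% of its change in bond order. For the breaking bond, O1-B5 stands at 32% of its change in bond order. At the transition state, B5-O3 is further along than O1-B5. The three forming and breaking bonds have made 39% of their change in bond order on average at the transition state. The blind forecast that the transition state would be early holds: the transition state is early.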